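`F[C:8]F.C[C:7](C)=[CH:2]CC#N`

Start with the groups on the reacting atoms. On the left, C8 of `F[C:8]F` carries two fluorines and nothing else, so only two bonds are drawn to that carbon. Its partner `C[C:7](C)=[CH:2]CC#N` is an alkene. The C7 end of its double bond carries two methyl groups, and the C2 end carries one hydrogen and a methylene group, which in turn bears the cyano group. On the right stands a single molecule, the cyclopropane `C[C:7]1(C)[C:8](F)(F)[C@H:2]1CC#N`. The step drawn here, read from left to right, is an addition of a singlet carbene to an alkene (cyclopropanation).

Two molecules become one, and no by-product is drawn. The product has a three-membered ring made of carbon alone. C8-C7 is a new bond, and C8-C2 is a new bond. C7-C2 drops to a single bond, and no bond is gone outright. In the product, C8 carries its two fluorines and two ring neighbours, giving it four bonds. C7 has four carbon neighbours: the two methyl groups, C8 and C2. C2 carries four different groups: the hydrogen, the methylene group, C7 and C8. The drawing gives C2 a defined configuration.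

By reaction energy is meant the difference between the separate, relaxed molecules of the two sides; both levels are run on one set of geometries, from B3LYP-D3(BJ)/def2-SVP; the energies are electronic, in the gas phase. For this step the calculation gives a reaction energy of -51.6 kcal/mol at B3LYP/def2-SVP and of -56.0 kcal/mol at B3LYP-D3(BJ)/def2-SVP: a shift of -4.4 kcal/mol. For this class (134 counted steps), the median shift is -4.2 kcal/mol, with eight of ten between -7.1 kcal/mol and -3.4 kcal/mol; among those counted, this step lies inside that span. As to a further step of the class, its reaction energy at B3LYP/def2-SVP less 4.2 kcal/mol stands for the one at B3LYP-D3(BJ)/def2-SVP, give or take 2.9 kcal/mol (how far the span above reaches from its median); the margin is on the shift between the two levels alone, not on how accurate either level is. This step by the rule: -51.6 kcal/mol less 4.2 kcal/mol comes to -55.8 kcal/mol; the value computed at B3LYP-D3(BJ)/def2-SVP is -56.0 kcal/mol; the difference, 0.2 kcal/mol, is inside the margin.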